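`C[C@@:7]1(c2ccc(C(F)(F)F)cc2)[CH:4]=[CH:9][CH2:3][S:2]1(=O)=O>>C/[C:7](c1ccc(C(F)(F)F)cc1)=[CH:4]\[CH:9]=[CH2:3].O=[S:2]=O`

`CC(C)C[C@@:7]1(C)[CH:4]=[CH:9][CH2:3][S:2]1(=O)=O>>CC(C)C/[C:7](C)=[CH:4]/[CH:9]=[CH2:3].O=[S:2]=O`

The two reactions shown share their class: either one, taken from left to right as drawn, is a cheletropic loss of sulfur dioxide from a 3-sulfolene to a diene.

One group separates the two reactions: at C7, the 4-(trifluoromethyl)phenyl member carries a 4-(trifluoromethyl)phenyl group where the isobutyl member carries an isobutyl group. On the left-hand side of each reaction stands one molecule, a five-membered ring containing sulfur. Its ring atoms are C7, C4, C9, C3 and S2, and S2 also bears two oxygen atoms. On the right-hand side stand two molecules: sulfur dioxide, which holds S2 and its two oxygen atoms, and an open-chain diene with the carbon chain C3, C9, C4, C7. In both members, C7-S2 and C3-S2 are gone from the right-hand side. C7-C4 rises to a double bond, and C9-C3 rises to a double bond. C4-C9 drops to a single bond. The changed group is bonded directly to C7 on both sides, and C7 is an atom whose bonds change. On the left-hand side C7 is one of the two carbons bonded to S2; on the right-hand side it is the substituted end of the diene, with C3 as the methylene end. In the 4-(trifluoromethyl)phenyl member, the trifluoromethyl unit stands at the position of the benzene ring opposite the attachment to C7. In the isobutyl member, the group is joined to C7 through its methylene carbon.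

Both reaction energies are defined alike: the difference between the separate, relaxed molecules of the two sides, with the left-hand side subtracted; two reaction energies within 1.0 kcal/mol of each other are too close to call; otherwise the more negative one is named as the lower; reactants and products keep their gas-phase structures, and the solvent model is applied to these in a single-point calculation; the four reaction energies are electronic energies, computed at B3LYP-D3(BJ)/def2-SVP.

The 4-(trifluoromethyl)phenyl member's reaction energy in the gas phase amounts to 5.8 kcal/mol, the isobutyl member's to 9.6 kcal/mol: a difference of 3.8 kcal/mol, and the 4-(trifluoromethyl)phenyl member lies lower.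

For the reaction energy in a conductor-like polarizable continuum model of acetonitrile the calculation returns 8.4 kcal/mol for the 4-(trifluoromethyl)phenyl member and 12.2 kcal/mol for the isobutyl member; the two differ by 3.8 kcal/mol, with the 4-(trifluoromethyl)phenyl member the lower.

The difference, the isobutyl member's reaction energy less the 4-(trifluoromethyl)phenyl member's, is what a formal exchange would cost or give: the isobutyl member's reaction forwards together with the 4-(trifluoromethyl)phenyl member's backwards.

As the medium changes, the 4-(trifluoromethyl)phenyl member's reaction energy shifts by +2.6 kcal/mol, the isobutyl member's by +2.6 kcal/mol; the difference is +3.8 kcal/mol both times: unchanged to the tenth.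

From 285 reactions of this class 365 pairs were formed and counted: the median sizes are 3.2 kcal/mol for the shift of a reaction energy and 0.5 kcal/mol for the change of a difference; in eight pairs out of ten the change stays at 0.9 kcal/mol or less; 269 pairs can be ranked in the gas phase, and in the conductor-like model of acetonitrile the ranking is unchanged in 258, reversed in none and lost, as too close, in 11; this pair is part of that count.

Looking ahead to the next pair of this class, the difference in the conductor-like model of acetonitrile can be put equal to the one in the gas phase, a rule that is off by 0.9 kcal/mol or less eight times out of ten; the ranking is kept in 258 of 269 ranked pairs; single reaction energies are shifted at least twice as much, 3.2 kcal/mol against 0.5 kcal/mol in the median; the 0.9 kcal/mol reflects how the differences scatter, not how accurate the continuum model is.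

In this pair the difference is the same to the tenth at both settings, within the rule's 0.9 kcal/mol; the ranking is the same both times: the 4-(trifluoromethyl)phenyl member lies lower in the gas phase and in the conductor-like model of acetonitrile.

How often such an estimate holds was counted on some computed cases of the class; for further cases it may hold less often.

B3LYP-D3(BJ)/def2-SVP puts the gas-phase reaction energies too low: on the same geometries ωB97M-V/def2-TZVP gives +13.9 kcal/mol for the 4-(trifluoromethyl)phenyl member and +15.9 kcal/mol for the isobutyl member.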